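`[H]/[C-:5]=[N+:9](\N)[C:8](=C)N=C`

In the structures as drawn, the reacting atoms C5, N9 and C8 are linked in an open chain: `[H]/[C-:5]=[N+:9](\N)[C:8](=C)N=C>>C=N[C:8](=C)/[CH:5]=[N:9]/N`. The steps classed with this one are steps that start from one molecule, taken from a public data set and computed anew; they share one pattern of bonds with it: a carbon-carbon bond forms and a carbon-nitrogen bond breaks. Membership goes by the changing bonds and by which of them share an atom, not by what else the molecule bears; the largest member has 10 non-hydrogen atoms. In the reactant, C5 carries one hydrogen and a formal negative charge, and it is double-bonded to N9, which carries the formal positive charge. The two opposite charges therefore stand on directly bonded atoms. Besides its double bond to C5, N9 bears an amino group and a single bond to C8. C8 carries a terminal methylene group through a double bond and, through a single bond, a nitrogen atom that is itself double-bonded to a methylene end. The molecule has seven non-hydrogen atoms and no ring. The change is a shift of C8 between two neighbouring atoms, from N9 to C5: C8-N9 breaks and C8-C5 forms in the same step. The product is a neutral open-chain hydrazone whose new bond is the carbon-carbon single bond C8-C5. C5 now bears its hydrogen, C8 and the double bond to N9, while N9 bears the amino group and that double bond. Electronic energies in the gas phase, barriers from the minimum at the reactant end of the path; both levels on geometries from B3LYP-D3(BJ)/def2-SVP. 42.3 kcal/mol at B3LYP-D3(BJ)/def2-SVP, 44.9 kcal/mol at ωB97M-V/def2-TZVP: this step's barrier moves by +2.6 kcal/mol between the two. The class's own record, 155 steps computed alike: a median move of +0.3 kcal/mol, eight of ten from -5.1 kcal/mol to +6.3 kcal/mol: this step lies inside that span. In the median the class hardly moves, by +0.3 kcal/mol: what matters is the allowance; for a next step computed alike expect the barrier at ωB97M-V/def2-TZVP within 6.0 kcal/mol of its barrier at B3LYP-D3(BJ)/def2-SVP plus the class's median: in the class itself that held for eight of ten or more of the steps. On this step itself the barrier at B3LYP-D3(BJ)/def2-SVP lies 2.6 kcal/mol from the one at ωB97M-V/def2-TZVP; the median added brings it to 42.6 kcal/mol, 2.3 kcal/mol away: within the allowance. This step is one of the 155 steps counted.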